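Which bonds have to be made and which broken in `Br/[CH:5]=[CH:4]/[CH:6]=[CH2:2].CCC(=O)/[CH:9]=[CH:1]/C>>CCC(=O)[C@H:9]1[CH2:2][CH:6]=[CH:4][C@H:5](Br)[C@@H:1]1C`? Read from the labels, two bonds form: C2-C9 joins the methylene end of the bromine-bearing chain to the carbon that carries the propanoyl group, and C5-C1 joins the bromine-bearing carbon to the carbon that carries the methyl group. Nothing comes apart outright: C2-C6, C4-C5 and C9-C1 each drop to a single bond, and C6-C4 rises to a double bond. The drawn product has a six-membered ring made of C9, C2, C6, C4, C5 and C1. As drawn, from left to right, this step is a Diels-Alder reaction.

How high does the saddle point between these two ends lie? And what does "high" mean here: which kind of energy, counted from where? A figure says little until both are named. Unless something else is named, barriers are counted from the separated molecules and given in electronic energy, in the gas phase, at ωB97M-V/def2-TZVP//B3LYP-D3(BJ)/def2-SVP. On that convention the step has to pass an 18.0 kcal/mol barrier at ωB97M-V/def2-TZVP//B3LYP-D3(BJ)/def2-SVP in the gas phase, in electronic energy, above the separated molecules.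

Is that bare figure the whole climb? Zero-point energy is the vibrational energy that a molecule retains even in its ground vibrational state. With it included, the calculation arrives at a 20.3 kcal/mol barrier at ωB97M-V/def2-TZVP//B3LYP-D3(BJ)/def2-SVP in the gas phase, in electronic energy with zero-point energy, above the separated molecules. The next term to ask about is enthalpy, where the step shows a 19.3 kcal/mol barrier at ωB97M-V/def2-TZVP//B3LYP-D3(BJ)/def2-SVP in the gas phase, in enthalpy, above the separated molecules.

What does free energy say? With harmonic vibrations and a pressure standard state, the figure is a 33.9 kcal/mol barrier at ωB97M-V/def2-TZVP//B3LYP-D3(BJ)/def2-SVP in the gas phase, in free energy (harmonic, 1 atm), above the separated molecules. Does the treatment of the low modes matter? Handled after Grimme, they give a 34.7 kcal/mol barrier at ωB97M-V/def2-TZVP//B3LYP-D3(BJ)/def2-SVP in the gas phase, in free energy (low modes after Grimme, 1 atm), above the separated molecules. And the standard state? With the molar standard state, the harmonic treatment yields a 32.0 kcal/mol barrier at ωB97M-V/def2-TZVP//B3LYP-D3(BJ)/def2-SVP in the gas phase, in free energy (harmonic, 1 M), above the separated molecules. The Grimme treatment of the low modes, in that same standard state, yields a 32.8 kcal/mol barrier at ωB97M-V/def2-TZVP//B3LYP-D3(BJ)/def2-SVP in the gas phase, in free energy (low modes after Grimme, 1 M), above the separated molecules.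

Where does the step lead, once past the saddle point? The path ends with a reaction energy of -41.9 kcal/mol at ωB97M-V/def2-TZVP//B3LYP-D3(BJ)/def2-SVP in the gas phase, in electronic energy, between the minima at the two ends of the path. The calculation also has a reaction energy of -38.1 kcal/mol at B3LYP-D3(BJ)/def2-SVP in the gas phase, in electronic energy, between the minima at the two ends of the path.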